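`O=[S@@:9]1[CH2:8][CH:1]=[CH:7][C@H:2](c2ccc(Cl)cc2)[O:4]1>>O=[S:9]=[O:4].Clc1ccc(/[CH:2]=[CH:7]\[CH:1]=[CH2:8])cc1`

`O=[N+]([O-])c1cccc([C@H:2]2[CH:7]=[CH:1][CH2:8][S@@:9](=O)[O:4]2)c1>>O=[N+]([O-])c1cccc(/[CH:2]=[CH:7]\[CH:1]=[CH2:8])c1.O=[S:9]=[O:4]`

The pair shown is made of two reactions of a single class: from left to right as drawn, a retro-hetero-Diels-Alder loss of sulfur dioxide from a sultine to a diene each time.

Same in both: a six-membered ring running S9, O4, C2, C7, C1, C8 and back to S9, with an oxygen double-bonded to S9 outside the ring, a double bond between C1 and C7, and an aryl group on C2. That single molecule is the whole left-hand side. The right-hand side is two molecules each time: sulfur dioxide, built from S9, O4 and the outer oxygen, and an open-chain diene running C8, C1, C7, C2, with the aryl group at its C2 end.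

Bond changes, written down once for both reactions. Two bonds break: C8-S9 and C2-O4. C8-C1 rises to a double bond, C7-C2 rises to a double bond, O4-S9 rises to a double bond, and C1-C7 drops to a single bond.

The one thing swapped between the members is the group on C2: a 4-chlorophenyl group in the 4-chlorophenyl member, a 3-nitrophenyl group in the 3-nitrophenyl member. On the left-hand side that group sits directly on C2, an atom whose bonds change, with C7 next to it. On the right-hand side it is still on C2, now the end carbon of the diene. The bond from C2 to the benzene ring is drawn alike on both sides. The chlorine stands para to that bond on the benzene ring and the nitro group meta to it, each some atoms away from C2.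

What is compared throughout is the electronic reaction energy at B3LYP-D3(BJ)/def2-SVP; the structures of reactants and products were optimised once, in the gas phase, and both media use them; for both members the reaction energy is taken between the separate, relaxed molecules of the two sides, right-hand side less left-hand side; reaction energies are ranked with their signs, the more negative being the lower, and not ranked at 1.0 kcal/mol or less apart. The reaction energies in the gas phase are 10.1 kcal/mol (the 4-chlorophenyl member) and 12.2 kcal/mol (the 3-nitrophenyl member), so that the 4-chlorophenyl member lies 2.1 kcal/mol lower. Taken in a conductor-like polarizable continuum model of toluene, the reaction energy is 10.3 kcal/mol in the 4-chlorophenyl member's case and 12.8 kcal/mol in the 3-nitrophenyl member's, so that the 4-chlorophenyl member lies 2.5 kcal/mol lower. On paper, the 3-nitrophenyl member's reaction forwards and the 4-chlorophenyl member's backwards add up to an exchange, whose energy is the 3-nitrophenyl member's reaction energy less the 4-chlorophenyl member's. The 4-chlorophenyl member's reaction energy shifts by +0.2 kcal/mol between the gas phase and the conductor-like model of toluene; the 3-nitrophenyl member's shifts by +0.6 kcal/mol; the difference between the two changes by 0.4 kcal/mol, from +2.1 kcal/mol to +2.5 kcal/mol. In this class, where 240 pairs of 221 reactions are counted, a reaction energy shifts by 0.3 kcal/mol in the median, a difference by 0.2 kcal/mol (sizes only); eight in ten differences change by 0.4 kcal/mol at most; of 132 pairs with a lower member in the gas phase, that member is still the lower in the conductor-like model of toluene in 125, the other one in none, and the call is too close in 7; this pair is part of that count. For a pair of the class that was not counted, the difference in the gas phase is kept as the estimate in the conductor-like model of toluene, with 0.4 kcal/mol either way covering eight cases out of ten; in 125 of the 132 ranked pairs the lower member stays the same; for a single reaction energy the median shift is 0.3 kcal/mol, above the difference's 0.2 kcal/mol yet under two times that; agreement between the two settings is counted; the accuracy of the continuum model is a separate matter. For this pair the rule is off by 0.4 kcal/mol, a miss within the 0.4 kcal/mol that covers eight pairs in ten; the ranking is the same both times: the 4-chlorophenyl member lies lower in the gas phase and in the conductor-like model of toluene.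

How often such an estimate holds was counted on some computed cases of the class; for further cases it may hold less often.

The def2-SVP basis is too small for the bonds of oxidised sulfur. On the same geometries the more reliable ωB97M-V/def2-TZVP gives gas-phase reaction energies of +4.5 kcal/mol for the 4-chlorophenyl member and +7.0 kcal/mol for the 3-nitrophenyl member.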